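On seeing the structures, the forecaster thought of a shift of the imidoyl group from nitrogen to carbon. The reactant `[H]/N=[C:7](\C)[N+:2](=[CH2:3])/[C:9]([O-:5])=[CH:4]/O` is drawn with a formal positive charge on N2 and a formal negative charge on O5. N2 is bonded to the methylene carbon C3, to C7 and to C9. C9 in turn is bonded to O5 and to C4, and C4 bears a hydroxyl group. In the product `[H]/N=[C:7](\C)[CH:4](O)[C:9](=[O:5])[N:2]=[CH2:3]` no formal charges remain, and C7 is attached to C4.

The forecaster reasoned that C4 should be a strong nucleophile because the negative charge of O5 would be spread onto it. It reasoned that C7 should be an electrophile because that carbon is attached to the positively charged nitrogen and to a further imine nitrogen. The forecaster pictured C4 swinging toward C7 while the link from C7 to N2 would stretch. The forecaster argued that the cyclic arrangement of C7, N2, C9 and C4 would give poor orbital overlap, so that the barrier should have some height. Against this the forecaster assumed that the charge-separated reactant would already lie high in energy, and that the attacking carbon would stand close to its target. The loss of the charge separation, with a new carbon-carbon bond and a carbonyl group in the product, was expected to release much energy. From this release the forecaster inferred that the transition state should look like the reactant. The new bond was therefore expected to be still long there, and the breaking bond was expected to be stretched only somewhat.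

The calculated geometry comes next. According to the optimised path, the path runs in one stage. The saddle point is marked by a single imaginary frequency of 536i cm-1. The bond to nitrogen starts with C7-N2 at 1.46 Å at the reactant end of the path, and the optimised saddle point has C7-N2 at 1.78 Å at the transition state. On this breaking bond, the forecast of 1.92 Å for C7-N2 is 0.14 Å longer than the calculated value and counts as a hit. For the bond to carbon the same structure shows C4-C7 at 2.17 Å, against C4-C7 at 1.53 Å at the product end of the path. The blind forecast of 2.15 Å for C4-C7 at the transition state is 0.02 Å shorter than the calculated value and counts as a hit.

The motion along the imaginary mode can be divided between these two bonds: C7-N2 makes up 72% of the stretching of the two forming and breaking bonds in the imaginary mode, and C4-C7 makes up 28% of the stretching of the two forming and breaking bonds in the imaginary mode.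

The energies need a convention: the level is M06-2X/def2-TZVP//B3LYP-D3(BJ)/def2-SVP in the gas phase and the energies are given in electronic energy, unless something else is named; a barrier is counted from the minimum at the reactant end of the path. Between the two ends the calculation finds a -34.3 kcal/mol reaction energy in electronic energy between the minima at the two ends of the path at M06-2X/def2-TZVP//B3LYP-D3(BJ)/def2-SVP in the gas phase. Across the three functionals, the barrier in electronic energy above the minimum at the reactant end of the path in the gas phase, always with the saddle point and the minima on both sides as optimised at B3LYP-D3(BJ)/def2-SVP, comes to 33.5 kcal/mol at B3LYP-D3(BJ)/def2-SVP, 33.0 kcal/mol at ωB97M-V/def2-TZVP and 34.9 kcal/mol at M06-2X/def2-TZVP. As to the height of the climb, the blind forecast of 21.0 kcal/mol for the barrier in electronic energy above the minimum at the reactant end of the path at M06-2X/def2-TZVP//B3LYP-D3(BJ)/def2-SVP in the gas phase lies 13.9 kcal/mol under the calculated value.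

What remains is how far the electronic reorganisation has gone at the saddle point. Throughout what follows, by bond order is meant the Wiberg bond order in the IAO basis, by charge the IAO charge, at B3LYP-D3(BJ)/def2-SVP. The two bonds that are made and broken show a C4-C7 bond order of 0.33 at the transition state and a C7-N2 bond order of 0.53. The neighbouring bonds have a C3-N2 bond order of 1.68, a C4-C9 bond order of 1.14 and a C9-O5 bond order of 1.65. Expressed as progress, C4-C7 has made 34% of its change in bond order, and C7-N2 has made 44% of its change in bond order. In the mean, the two forming and breaking bonds have made 39% of their change in bond order on average. With regard to the position of the saddle point along the path, the blind forecast that the transition state would be early holds: the saddle point is early.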